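Look at the two molecules in front of you, and start with what sits on the reacting atoms. The first, `Cl[c:1]1o[cH:2][cH:6][cH:3]1`, is a five-membered ring with one oxygen. C1 and C2 are the two carbons bonded to that oxygen: C1 carries the chlorine, and C2 carries a hydrogen. The second, `CS(=O)(=O)[C:7]#[C:8]c1ccccc1`, has a carbon-carbon triple bond between C7 and C8. C7 carries the methylsulfonyl group, and C8 carries the phenyl ring.

What becomes of them? Here is the whole reaction: `Cl[c:1]1o[cH:2][cH:6][cH:3]1.CS(=O)(=O)[C:7]#[C:8]c1ccccc1>>CS(=O)(=O)[C:7]1=[C:8](c2ccccc2)[C@H:2]2O[C@:1]1(Cl)[CH:3]=[CH:6]2`. Read the right-hand side atom by atom, and you see that two bonds form. C1-C7 joins the chlorine-bearing carbon to the sulfonyl-bearing carbon. C2-C8 joins the hydrogen-bearing carbon to the phenyl-bearing carbon. C3-C6 rises to a double bond. C1-C3 and C6-C2 each drop to a single bond. C7-C8, triple on the left, is drawn double on the right. The ring oxygen stays on C1 and C2 and ends up as a bridge between them.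

As drawn, from left to right, this step is a Diels-Alder reaction with an alkyne as the dienophile. A second start with the sulfonyl group turned by a quarter turn about its bond to the alkyne carbon led to another saddle point at about the same height in electronic energy (b3lyp-d3bj with def2-svp), so the saddle point given here is one of the two, and its barrier is not shown to be the lowest.

The saddle point and the minima on both sides were optimised at B3LYP-D3(BJ)/def2-SVP, in gas phase, and at the saddle point the reacting atoms form a ring of six atoms. Two questions are open. How high is that saddle point, and how far does its barrier differ from level to level?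

Unless something else is named, barriers are counted from the separated molecules and given in electronic energy, in the gas phase, at B3LYP-D3(BJ)/def2-SVP. At the geometry's own level, the calculation finds a barrier of 12.3 kcal/mol at B3LYP-D3(BJ)/def2-SVP in the gas phase, in electronic energy, above the separated molecules. For the step as a whole, you get a -23.8 kcal/mol reaction energy at B3LYP-D3(BJ)/def2-SVP in the gas phase, in electronic energy, between the separate, relaxed molecules of the two sides.

Now keep those structures and change the basis set. What comes out? With single points at B3LYP-D3(BJ)/6-31G(d), you have a barrier of 12.2 kcal/mol at B3LYP-D3(BJ)/6-31G(d)//B3LYP-D3(BJ)/def2-SVP in the gas phase, in electronic energy, above the separated molecules. The same level assigns the step a -23.9 kcal/mol reaction energy at B3LYP-D3(BJ)/6-31G(d)//B3LYP-D3(BJ)/def2-SVP in the gas phase, in electronic energy, between the separate, relaxed molecules of the two sides. In short, from B3LYP-D3(BJ)/def2-SVP to B3LYP-D3(BJ)/6-31G(d)//B3LYP-D3(BJ)/def2-SVP the barrier, counted from the separated molecules, moves by 0.1 kcal/mol: the two values count as about the same; both barriers are in electronic energy in the gas phase.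

Next, turn to another functional, on the same structures. Single points at PBE0-D3(BJ)/def2-TZVP yield a barrier of 14.5 kcal/mol at PBE0-D3(BJ)/def2-TZVP//B3LYP-D3(BJ)/def2-SVP in the gas phase, in electronic energy, above the separated molecules. For the step, this level has a -23.5 kcal/mol reaction energy at PBE0-D3(BJ)/def2-TZVP//B3LYP-D3(BJ)/def2-SVP in the gas phase, in electronic energy, between the separate, relaxed molecules of the two sides. Against the geometry's own level, from B3LYP-D3(BJ)/def2-SVP to PBE0-D3(BJ)/def2-TZVP//B3LYP-D3(BJ)/def2-SVP the barrier, counted from the separated molecules, rises by 2.2 kcal/mol; both barriers are in electronic energy in the gas phase.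

And the last level? Single points at ωB97X-D/def2-TZVP come to a barrier of 22.2 kcal/mol at ωB97X-D/def2-TZVP//B3LYP-D3(BJ)/def2-SVP in the gas phase, in electronic energy, above the separated molecules. The step here carries a -17.4 kcal/mol reaction energy at ωB97X-D/def2-TZVP//B3LYP-D3(BJ)/def2-SVP in the gas phase, in electronic energy, between the separate, relaxed molecules of the two sides. Set beside the geometry's own level, from B3LYP-D3(BJ)/def2-SVP to ωB97X-D/def2-TZVP//B3LYP-D3(BJ)/def2-SVP the barrier, counted from the separated molecules, rises by 9.9 kcal/mol; both barriers are in electronic energy in the gas phase.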